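`C[C@H](c1ccccc1Cl)[CH:8]=[O+:2][BH-:9](C)C`

Two bonds need your attention, H9-C8 and B9-H9: which one has to be made and which one broken? Read them off the reaction as drawn: `C[C@H](c1ccccc1Cl)[CH:8]=[O+:2][BH-:9](C)C>>C[C@H](c1ccccc1Cl)[CH2:8][O:2][B:9](C)C`.

The step drawn here, read from left to right, is a hydride shift from boron to carbon in the Lewis adduct of a borane and a carbonyl compound.

Start on the left. What is this molecule? It is one species with two formal charges, a plus on O2 and a minus on B9. B9 has four partners: two methyl groups, H9 and O2. O2 is double-bonded to C8 and single-bonded to B9. C8 bears one hydrogen and is joined to a stereocentre, a carbon that carries a methyl group, a hydrogen and a phenyl ring with chlorine on the ring carbon next to the point of attachment.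

And the right side? There you have a neutral molecule with no formal charges. B9 has three partners: two methyl groups and O2. C8 bears two hydrogens, the former H9 among them.

Which bond is new? H9-C8 forms. Which one is gone? B9-H9 breaks. What about the link between carbon and oxygen? C8-O2 drops to a single bond.

Reaction energies are differences between the reactant and the product, each at its lowest located minimum; the geometries come from B3LYP-D3(BJ)/def2-SVP and stay the same at both levels; the energies are electronic, in the gas phase. This step's reaction energy reads -46.9 kcal/mol at B3LYP-D3(BJ)/def2-SVP and -46.1 kcal/mol at B3LYP-D3(BJ)/def2-TZVP: a shift of +0.8 kcal/mol. Over 253 counted steps of this class, shifts run from +0.3 kcal/mol to +1.5 kcal/mol in eight cases of ten, with a median of +1.1 kcal/mol; among those counted, this step lies inside that span. With a further step of this class in hand, the class's rule gives that step's reaction energy at B3LYP-D3(BJ)/def2-TZVP as the one at B3LYP-D3(BJ)/def2-SVP plus 1.1 kcal/mol, allowing 0.8 kcal/mol, that span's farthest reach from its median; what the margin covers is the shift's spread among the counted steps, not the error of either level. Applied to this step, the rule turns -46.9 kcal/mol into -45.8 kcal/mol (plus 1.1 kcal/mol); at B3LYP-D3(BJ)/def2-TZVP the calculation gives -46.1 kcal/mol, 0.3 kcal/mol away, inside the margin.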